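`C/[C:9](c1ccc(Cl)cc1)=[S+:1]\[O-:2].FC(F)(F)[C:8]#[CH:3]>>C[C@@:9]1(c2ccc(Cl)cc2)[S:1][O:2][CH:3]=[C:8]1C(F)(F)F`

`C/[C:9](C1OCCO1)=[S+:1]\[O-:2].FC(F)(F)[C:8]#[CH:3]>>C[C@@:9]1(C2OCCO2)[S:1][O:2][CH:3]=[C:8]1C(F)(F)F`

One class holds both reactions shown: taken from left to right as drawn, either one is a 1,3-dipolar cycloaddition of a sulfine (a thiocarbonyl oxide) to an alkyne.

Both reactions share one partner and one core. On the left-hand side of each stands the same alkyne, `[CH:3]#[C:8]C(F)(F)F`, with a hydrogen on C3 and a trifluoromethyl group on C8. Beside it stands a sulfine whose C9 carries a methyl group and is double-bonded to S1, with S1 bonded to O2. S1 bears a formal positive charge and O2 a formal negative one. In the 4-chlorophenyl member the sulfine is `C/[C:9](=[S+:1]\[O-:2])c1ccc(Cl)cc1`; in the 1,3-dioxolan-2-yl member it is `C/[C:9](=[S+:1]\[O-:2])C1OCCO1`. The right-hand side of each reaction is a single neutral molecule with a five-membered ring, running C9, S1, O2, C3, C8 and back to C9. Two bonds form, the same in both reactions: C9-C8 and O2-C3. C9-S1 drops to a single bond. C8-C3, a triple bond on the left, is a double bond in the ring. The formal charges on S1 and O2 are gone. No bond between two atoms is gone altogether. The one group changed is the substituent on C9: a chlorophenyl ring, attached through a ring carbon, in the 4-chlorophenyl member, and a dioxolane ring, attached through the carbon between its two oxygens, in the 1,3-dioxolan-2-yl member. On both sides this group stands directly on C9, an atom whose bonds change.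

Two reaction energies within 1.0 kcal/mol of each other are too close to call; otherwise the more negative one is named as the lower; right-hand side less left-hand side, taken between the separate, relaxed molecules of the two sides: that is either member's reaction energy; the reaction energies compared are electronic ones, for the gas phase; the same structures, those optimised at B3LYP-D3(BJ)/def2-SVP, are used at both levels. At B3LYP-D3(BJ)/def2-SVP, -64.9 kcal/mol is computed as the reaction energy of the 4-chlorophenyl member, -73.1 kcal/mol as that of the 1,3-dioxolan-2-yl member: a difference of 8.2 kcal/mol, and the 1,3-dioxolan-2-yl member lies lower. The reaction energies at B3LYP-D3(BJ)/def2-TZVP are -45.3 kcal/mol (the 4-chlorophenyl member) and -52.2 kcal/mol (the 1,3-dioxolan-2-yl member): the 1,3-dioxolan-2-yl member is lower in reaction energy by 6.9 kcal/mol. The difference, the 1,3-dioxolan-2-yl member's reaction energy less the 4-chlorophenyl member's, is what a formal exchange would cost or give: the 1,3-dioxolan-2-yl member's reaction forwards together with the 4-chlorophenyl member's backwards. Putting B3LYP-D3(BJ)/def2-TZVP in place of B3LYP-D3(BJ)/def2-SVP shifts the 4-chlorophenyl member's reaction energy by +19.6 kcal/mol and the 1,3-dioxolan-2-yl member's by +20.9 kcal/mol; that takes the difference from -8.2 kcal/mol to -6.9 kcal/mol: a change of 1.3 kcal/mol. For 566 pairs from 461 reactions of the class, 0.6 kcal/mol is the median size of a difference's change, 18.9 kcal/mol that of a reaction energy's shift; in eight pairs out of ten the change is 1.3 kcal/mol or less; a lower member can be named at B3LYP-D3(BJ)/def2-SVP in 435 pairs: at B3LYP-D3(BJ)/def2-TZVP the same member is lower in 389, the other in none, and the call is too close in 46; this pair was itself counted. If the pair is a new one of this class, estimate the difference at B3LYP-D3(BJ)/def2-TZVP by the one at B3LYP-D3(BJ)/def2-SVP; eight times out of ten the two lie within 1.3 kcal/mol; the lower member stays the lower in 389 of 435 pairs that can be ranked; the 0.6 kcal/mol of a difference compares with 18.9 kcal/mol for a reaction energy on its own: at least double; whether either level is right in itself, these counts do not say. This pair: a change of 1.3 kcal/mol in the difference, within the 1.3 kcal/mol that covers eight pairs in ten; the 1,3-dioxolan-2-yl member stays the lower member, at B3LYP-D3(BJ)/def2-SVP and at B3LYP-D3(BJ)/def2-TZVP.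

How often such an estimate holds was counted on some computed cases of the class; for further cases it may hold less often.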